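In `O=[c:7]1[o:6][c:2](-c2ccc(C3CC3)s2)[n:8][s:3]1>>O=[C:7]=[O:6].c1cc([C:2]#[N+:8][S-:3])sc1C1CC1`, C2 of the reactant carries a thiophene ring, attached through a carbon next to that ring's sulfur, and the thiophene ring bears a cyclopropyl group on its other carbon next to sulfur; C7 carries an exocyclic oxygen. The step drawn here, read from left to right, is a loss of carbon dioxide from a 1,3,4-oxathiazol-2-one to a nitrile sulfide. The reactant's central ring has five members. Its atoms are linked in the order C7, O6, C2, N8, S3, with S3 bonded back to C7. Two bonds break: C2-O6 and S3-C7. The product side has no bond between atoms that are unbonded in the reactant. One product is carbon dioxide, in which C7 holds the exocyclic oxygen and O6 as its only neighbours, and C7-O6 rises to a double bond. The other product is the open-chain nitrile sulfide, with the cyclopropyl-bearing thiophene ring on C2. C2-N8 is a triple bond in this molecule. S3 is its terminal atom, bonded to N8 alone. The reactant is drawn without formal charges, whereas the nitrile sulfide has a formal positive charge on N8 and a formal negative charge on S3. Both levels are run on one set of geometries, from B3LYP-D3(BJ)/def2-SVP; each reaction energy is taken between the separate, relaxed molecules of the two sides; all energies are electronic energies in the gas phase. From B3LYP-D3(BJ)/def2-SVP to B3LYP-D3(BJ)/def2-TZVP this step's reaction energy goes from 13.4 kcal/mol to 11.0 kcal/mol; the shift is -2.4 kcal/mol. In this class, with 261 steps counted, the same change of level shifts the reaction energy by -2.9 kcal/mol in the median, by -3.2 kcal/mol to -2.2 kcal/mol in eight of ten; this step is among those counted and lies inside that span. As to a further step of the class, the estimate of the reaction energy at B3LYP-D3(BJ)/def2-TZVP is the value at B3LYP-D3(BJ)/def2-SVP less 2.9 kcal/mol; the margin is 0.7 kcal/mol, as far as that span reaches from the median; it is the shift's spread that the margin measures: how near either level comes to the true value is another matter. On this step: 13.4 kcal/mol less 2.9 kcal/mol gives 10.5 kcal/mol; at B3LYP-D3(BJ)/def2-TZVP the calculation gives 11.0 kcal/mol, 0.5 kcal/mol away, inside the margin. B3LYP-D3(BJ)/def2-TZVP puts this step's reaction energy too low: on the same geometries ωB97M-V/def2-TZVP gives +21.9 kcal/mol.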